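`COC(=O)[N-:5]/[N+:1](C)=[N:3]/C.C[Se][CH:6]=[CH2:9]`

Two bonds have to be made in this step, N3-C6 and N5-C9, and the drawn reaction names them: `COC(=O)[N-:5]/[N+:1](C)=[N:3]/C.C[Se][CH:6]=[CH2:9]>>COC(=O)[N:5]1[N:1](C)[N:3](C)[C@@H:6]([Se]C)[CH2:9]1`. N3-N1 drops to a single bond. C6-C9 drops to a single bond. On the left, N5 carries the formal negative charge and the ester group, N1 carries the formal positive charge and a methyl group, and N3 carries the second methyl group. In the partner, the methylseleno group stands on C6, and C9 is the methylene end. N3 is thus joined to the carbon that bears selenium, and N5 to the methylene end. On the right, N5, N1, N3, C6 and C9 make up a five-membered ring, with the ester group on N5, methyl groups on N1 and N3, and the methylseleno group on C6.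

The step drawn here, read from left to right, is a 1,3-dipolar cycloaddition of an azimine to an alkene.

The saddle point between the two sides has endo shape, and it was optimised, along with the minima on both sides, at B3LYP-D3(BJ)/def2-SVP. Every other level here is a single point on those geometries: B3LYP/6-31G(d) and PBE0-D3(BJ)/def2-TZVP. How high is the barrier at each of these levels, and how far apart do the numbers stand? What happens to the reaction energy from level to level?

What follows is electronic energy at B3LYP-D3(BJ)/def2-SVP in the gas phase wherever nothing else is named, with each barrier counted from the separated molecules. For the first of the two single-point levels, going from B3LYP-D3(BJ)/def2-SVP to B3LYP/6-31G(d)//B3LYP-D3(BJ)/def2-SVP, in electronic energy in the gas phase, raises the barrier, counted from the separated molecules, by 10.2 kcal/mol. For the second, going from B3LYP-D3(BJ)/def2-SVP to PBE0-D3(BJ)/def2-TZVP//B3LYP-D3(BJ)/def2-SVP, in electronic energy in the gas phase, raises the barrier, counted from the separated molecules, by 4.3 kcal/mol.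

The barriers themselves come next. Keeping the structures of the saddle point and of the minima on both sides as B3LYP-D3(BJ)/def2-SVP gave them, the barrier in electronic energy above the separated molecules in the gas phase is 5.3 kcal/mol at B3LYP-D3(BJ)/def2-SVP, 15.5 kcal/mol at B3LYP/6-31G(d) and 9.6 kcal/mol at PBE0-D3(BJ)/def2-TZVP.

The two sides of the reaction remain, with the separated reactants on one side and the ring on the other. How much energy lies between them at each level? The optimisation level gives a reaction energy of -46.5 kcal/mol in electronic energy between the separate, relaxed molecules of the two sides at B3LYP-D3(BJ)/def2-SVP in the gas phase. The first single point comes out at a reaction energy of -37.3 kcal/mol in electronic energy between the separate, relaxed molecules of the two sides at B3LYP/6-31G(d)//B3LYP-D3(BJ)/def2-SVP in the gas phase. The second stands at a reaction energy of -46.1 kcal/mol in electronic energy between the separate, relaxed molecules of the two sides at PBE0-D3(BJ)/def2-TZVP//B3LYP-D3(BJ)/def2-SVP in the gas phase.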